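In `C[C:5]1=[N+:4]([O-:9])CCC1`, C5 carries a methyl group and sits in a ring of five atoms with N4, and N4 bears O9. In `C[C:1](C=O)=[CH2:7]`, C1 carries a methyl group and the formyl group, and C7 is a methylene end. Drawn as a whole, the step is `C[C:5]1=[N+:4]([O-:9])CCC1.C[C:1](C=O)=[CH2:7]>>C[C@:5]12CCC[N:4]1[O:9][CH2:7][C@@:1]2(C)C=O`. As drawn, from left to right, this step is a 1,3-dipolar cycloaddition of a nitrone to an alkene. Two bonds form, C5-C1 and O9-C7, and a new ring closes through C5, N4, O9, C7 and C1. C5-N4 drops to a single bond, and so does C1-C7. Neither C5 nor C1 bears a hydrogen atom, so the new bond between them joins two fully substituted carbons. At the transition state the reacting atoms form a ring of five atoms, in the endo arrangement, with the formyl group s-trans to the reacting C1-C7 double bond.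

The forecaster reasoned that joining two fully substituted carbons should raise the barrier noticeably. The forecaster expected a strongly exothermic step because two pi bonds become two sigma bonds. It also expected the two adjacent fully substituted centres and the lost conjugation of the aldehyde group to temper that release.

As to the energies, unless something else is named, barriers are counted from the separated molecules and given in electronic energy, in the gas phase, at ωB97M-V/def2-TZVP//B3LYP-D3(BJ)/def2-SVP. For the saddle point the calculation arrives at a barrier that comes to 9.6 kcal/mol above the separated molecules, in electronic energy at ωB97M-V/def2-TZVP//B3LYP-D3(BJ)/def2-SVP in the gas phase. The blind forecast of 16.0 kcal/mol for the barrier in electronic energy above the separated molecules at ωB97M-V/def2-TZVP//B3LYP-D3(BJ)/def2-SVP in the gas phase was 6.4 kcal/mol too high.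

What follows concerns that one saddle point throughout, and only the kind of energy differs. With zero-point energy the calculation shows a barrier that comes to 11.9 kcal/mol above the separated molecules, in electronic energy with zero-point energy at ωB97M-V/def2-TZVP//B3LYP-D3(BJ)/def2-SVP in the gas phase. Enthalpy brings a barrier that comes to 10.8 kcal/mol above the separated molecules, in enthalpy at ωB97M-V/def2-TZVP//B3LYP-D3(BJ)/def2-SVP in the gas phase. Free energy yields a barrier that comes to 25.9 kcal/mol above the separated molecules, in free energy (harmonic, 1 atm) at ωB97M-V/def2-TZVP//B3LYP-D3(BJ)/def2-SVP in the gas phase. The treatment of low modes after Grimme places each vibration's entropy between that of a harmonic oscillator and that of a free rotor, the closer to the rotor the softer the vibration, while zero-point energy and enthalpy stay harmonic. That treatment yields a barrier that comes to 26.2 kcal/mol above the separated molecules, in free energy (low modes after Grimme, 1 atm) at ωB97M-V/def2-TZVP//B3LYP-D3(BJ)/def2-SVP in the gas phase. Under the other standard state the two treatments give a barrier that comes to 24.0 kcal/mol above the separated molecules, in free energy (harmonic, 1 M) at ωB97M-V/def2-TZVP//B3LYP-D3(BJ)/def2-SVP in the gas phase and a barrier that comes to 24.4 kcal/mol above the separated molecules, in free energy (low modes after Grimme, 1 M) at ωB97M-V/def2-TZVP//B3LYP-D3(BJ)/def2-SVP in the gas phase.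

Where the step leads is a separate question from how high its saddle point lies. The path closes with a -12.0 kcal/mol reaction energy between the minima at the two ends of the path, in electronic energy at ωB97M-V/def2-TZVP//B3LYP-D3(BJ)/def2-SVP in the gas phase. The geometry level gives a -3.5 kcal/mol reaction energy between the minima at the two ends of the path, in electronic energy at B3LYP-D3(BJ)/def2-SVP in the gas phase. The step also has a -22.3 kcal/mol reaction energy between the separate, relaxed molecules of the two sides, in electronic energy at ωB97M-V/def2-TZVP//B3LYP-D3(BJ)/def2-SVP in the gas phase. The blind forecast of -24.0 kcal/mol for the reaction energy in electronic energy between the separate, relaxed molecules of the two sides at ωB97M-V/def2-TZVP//B3LYP-D3(BJ)/def2-SVP in the gas phase was 1.7 kcal/mol too low, which counts as a hit.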